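`FC(F)[C:6]#[N+:7][S-:9].C[C:1](C)=[N:3]CC#N`

Bonds to make: C6-C1 and S9-N3, read off this drawing: `FC(F)[C:6]#[N+:7][S-:9].C[C:1](C)=[N:3]CC#N>>C[C:1]1(C)[C:6](C(F)F)=[N:7][S:9][N:3]1CC#N`.

As drawn, from left to right, this step is a 1,3-dipolar cycloaddition of a nitrile sulfide to an imine. This way round is one of two ways in which these two partners could add; calculation alone does not settle which way such partners take in an experiment.

Left side, the nitrile sulfide: C6 carries a difluoromethyl group, and N7 and S9 are drawn with a formal plus and a formal minus charge. Its partner is the imine: C1 carries two methyl groups, N3 a cyanomethyl group, and the double bond C1-N3 joins them. C6-C1 ties the nitrile carbon to the imine carbon, and S9-N3 ties the sulfur end to the imine nitrogen. The drawing shows no bond gone outright: C1-N3 drops to a single bond, and C6-N7, a triple bond on the left, is a double bond on the right. The product is one molecule, drawn with no formal charges, built on a five-membered ring of one sulfur, two nitrogens and two carbons. Going round it from sulfur: S9, N7, C6, C1, N3, then back to S9. On the product side C1 is a saturated ring carbon and N3 a ring nitrogen with only single bonds.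

Both reaction energies are taken between the separate, relaxed molecules of the two sides, the reactant side's energy being taken off the product side's; the geometries, the harmonic frequencies and the energies all come from one level, B3LYP-D3(BJ)/def2-SVP in the gas phase; the class is one in which two molecules become one; each species counts as an ideal gas at 1 atm, 298.15 K. In electronic energy the reaction energy is -34.0 kcal/mol, in free energy -14.3 kcal/mol: this step's correction comes to +19.7 kcal/mol. Two molecules end as one, so free motion has turned into vibration: the entropy term alone comes to +17.2 kcal/mol; zero-point energy and thermal enthalpy make up the other +2.5 kcal/mol of the correction. Leaving the class aside and counting all 22,021 computed steps in which two molecules become one, none larger than 28 non-hydrogen atoms, the median of the corrections is +18.1 kcal/mol and four in five fall between +16.1 kcal/mol and +19.7 kcal/mol; without a class to go by, the estimate is the electronic reaction energy plus 18.1 kcal/mol, give or take 2.0 kcal/mol. That margin comes from the classes counted, most of them cycloadditions, and does not hold for every class: many steps that join two molecules add only about 15 kcal/mol. Among 69 counted steps of this class the median correction is +17.5 kcal/mol; +15.9 kcal/mol to +18.8 kcal/mol holds four in five; this step's own correction lies over that range. The class's rule gives a further step's reaction energy in free energy as its electronic reaction energy plus 17.5 kcal/mol, give or take 1.6 kcal/mol, that range's farthest reach from its median; the margins told here describe the correction's spread, not the reaction energy's accuracy. For this step the count of molecules alone leads to -15.9 kcal/mol, the calculation to -14.3 kcal/mol: a gap of 1.6 kcal/mol, inside the count's margin of 2.0 kcal/mol. The class's rule on this step: -34.0 kcal/mol plus 17.5 kcal/mol gives -16.5 kcal/mol, 2.2 kcal/mol from the computed -14.3 kcal/mol, outside the class's margin of 1.6 kcal/mol; the nearer estimate is the coarser one. This step's electronic reaction energy is better taken from ωB97M-V/def2-TZVP, which on the same geometries gives -42.6 kcal/mol.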